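`C[C:5]#[N+:6][O-:7].C[C@@H](Br)[CH:3]=[O:4]`

How does a nitrile oxide add across the carbonyl group of an aldehyde that carries bromine, and how high is the barrier?

Start with the ring of atoms in which the bonds change: at the saddle point the reacting atoms C5, N6, O7, C3 and O4 form a ring of five, and the reaction as drawn labels each of them: `C[C:5]#[N+:6][O-:7].C[C@@H](Br)[CH:3]=[O:4]>>C[C@@H](Br)[C@@H:3]1[O:7][N:6]=[C:5](C)[O:4]1`. As drawn, from left to right, this step is a 1,3-dipolar cycloaddition of a nitrile oxide to a carbonyl group.

Take the partners one at a time. The nitrile oxide, `C[C:5]#[N+:6][O-:7]`, is a chain of three reacting atoms: C5 carries a methyl group and is triple-bonded to N6, N6 carries a formal positive charge, and O7, at the end of the chain, carries a formal negative charge. The aldehyde, `C[C@@H](Br)[CH:3]=[O:4]`, brings its carbonyl group: C3 is double-bonded to O4 and carries one hydrogen. The remaining bond of C3 leads to a stereocentre that bears bromine, a methyl group and a hydrogen; that carbon and its bromine stand outside the reacting atoms.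

Now the changes. Each end of the chain meets one atom of the carbonyl group: C5, the carbon end, meets the carbonyl oxygen O4, and O7, the oxygen end, meets the carbonyl carbon C3. Two bonds form in this way, C5-O4 and O7-C3. C5-N6 drops to a double bond, and O4-C3 drops to a single bond.

The product, `C[C:5]1=[N:6][O:7][C@@H:3]([C@@H](C)Br)[O:4]1`, has a new ring closed by C5-O4 and O7-C3, running through C3, O7, N6, C5 and O4. C5 now bears the methyl group, O4 and a double bond to N6; C3 bears its hydrogen, O4, O7 and the bromine-bearing carbon, and as drawn it is a new stereocentre. The formal charges of the nitrile oxide are gone from the drawing.

In this class two molecules meet at the saddle point; level, geometries and harmonic frequencies: B3LYP-D3(BJ)/def2-SVP, gas phase; both barriers count from the separated molecules. Zero-point energy is what a molecule's vibrations keep at absolute zero; a barrier takes in its change from starting point to saddle point. 6.9 kcal/mol in electronic energy, 8.1 kcal/mol with zero-point energy: a correction of +1.2 kcal/mol. Over 47 counted reactions of the class: a median of +1.0 kcal/mol, +0.7 kcal/mol to +1.7 kcal/mol for four in five. What to try on a further reaction of the class: add 1.0 kcal/mol, allow a margin of 0.7 kcal/mol; at least four cases in five stayed inside that. This reaction's own sum, 7.9 kcal/mol, misses the computed 8.1 kcal/mol by 0.2 kcal/mol: inside the margin.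

How often such an estimate holds was counted on some computed cases of the class; for further cases it may hold less often.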